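Let us put the two molecules on the board as drawn: `COc1cccc([N:5]=[N+:3]=[N-:8])c1.O=C[CH:6]=[CH2:4]>>COc1cccc([N:5]2[N:3]=[N:8][CH2:4][C@H:6]2C=O)c1`. N5 carries the aromatic ring, and that ring bears a methoxy group. N5 stands at one end of the azide chain N5, N3, N8, and N8 stands at the other. In the alkene, C6 carries the aldehyde group and one hydrogen, while C4 is a methylene end. Reading across the arrow, we see two new bonds: N5-C6 forms and N8-C4 forms. C6-C4 drops to a single bond, N5-N3 drops to a single bond, and the product has a five-membered ring with the aldehyde group on C6. The step drawn here, read from left to right, is a 1,3-dipolar cycloaddition of an azide to an alkene.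

At the saddle point the reacting atoms form a ring of five atoms, and the aldehyde's carbonyl group lies s-trans to the reacting C6-C4 double bond. We optimise that saddle point and the minima on both sides at B3LYP-D3(BJ)/def2-SVP; every other level is a single point on those geometries. What barrier does each level give for this saddle point? What reaction energy? And how large is each shift against the geometry's own level?

The setting, unless another is named: electronic energy, B3LYP-D3(BJ)/def2-SVP, the gas phase, with a barrier measured from the separated molecules. On that footing the calculation gives a 10.2 kcal/mol barrier above the separated molecules, in electronic energy at B3LYP-D3(BJ)/def2-SVP in the gas phase. The first single point brings a 17.6 kcal/mol barrier above the separated molecules, in electronic energy at B3LYP/def2-SVP//B3LYP-D3(BJ)/def2-SVP in the gas phase. The second single point brings a 19.0 kcal/mol barrier above the separated molecules, in electronic energy at M06-2X/def2-TZVP//B3LYP-D3(BJ)/def2-SVP in the gas phase.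

Now we turn to the two ends of the step, taking the levels in the same order. The geometry's own level has a -24.6 kcal/mol reaction energy between the separate, relaxed molecules of the two sides, in electronic energy at B3LYP-D3(BJ)/def2-SVP in the gas phase. Next on the board we write a -17.7 kcal/mol reaction energy between the separate, relaxed molecules of the two sides, in electronic energy at B3LYP/def2-SVP//B3LYP-D3(BJ)/def2-SVP in the gas phase. Beneath it we write a -24.9 kcal/mol reaction energy between the separate, relaxed molecules of the two sides, in electronic energy at M06-2X/def2-TZVP//B3LYP-D3(BJ)/def2-SVP in the gas phase.

That leaves the shifts in the barrier. At B3LYP-D3(BJ)/def2-SVP, in electronic energy, the D3(BJ) dispersion term lowers the barrier, counted from the separated molecules, by 7.4 kcal/mol. For the remaining level, in electronic energy in the gas phase, the change from B3LYP-D3(BJ)/def2-SVP to M06-2X/def2-TZVP//B3LYP-D3(BJ)/def2-SVP raises the barrier, counted from the separated molecules, by 8.8 kcal/mol.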